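How do I work out which end of this small molecule bonds to which ring carbon, and how high each barrier comes out?

Start with the two molecules as drawn. One partner is `C[N-:9][N+:5]#[C:7]C(F)(F)F`. A methyl group sits on N9, a trifluoromethyl group sits on C7, and N5 stands between those two atoms. N9 bears a formal negative charge, N5 bears a formal positive one, and a triple bond joins N5 to C7. The other partner is `O=[N+]([O-])[C:1]1=[CH:4]CCC1`, a five-membered ring. C1 carries the nitro group and a double bond joins it to C4, which carries a hydrogen. The remaining three ring atoms are methylene carbons.

Two bonds must form, and N9 and C7 must each find a carbon of that double bond. This can happen in two ways. On the path named nitro-bearing carbon at carbon, the reaction as drawn is `C[N-:9][N+:5]#[C:7]C(F)(F)F.O=[N+]([O-])[C:1]1=[CH:4]CCC1>>C[N:9]1[N:5]=[C:7](C(F)(F)F)[C@:1]2([N+](=O)[O-])CCC[C@H:4]12`: C7-C1 forms and N9-C4 forms. On the path named nitro-bearing carbon at nitrogen, C7-C4 forms and N9-C1 forms, and the product is `C[N:9]1[N:5]=[C:7](C(F)(F)F)[C@H:4]2CCC[C@:1]21[N+](=O)[O-]`. Each route closes a new five-membered ring through N9, N5, C7, C4 and C1. In each, C1-C4 drops to a single bond and N5-C7 drops to a double bond.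

Here is how a forecaster reasoned from the structures alone. The forecaster reasoned that the nitro group would polarize the double bond and that C4 would be the carbon where nucleophiles want to bond. It reasoned that C7 would be the more nucleophilic end of the other partner. The forecaster judged that C7 to C4 would be the best matched bond, with N9 closing onto C1. The forecaster argued that C7 with its trifluoromethyl group would sit badly against the nitro-bearing C1. It thought that N9 with its slim methyl group would tolerate that place better. The forecaster expected that the nitro-bearing carbon at nitrogen path would have the lower barrier. The forecaster argued that the trifluoromethyl group would weaken the polarization of the dipole. It assumed that the ring would constrain both approaches alike. The forecaster guessed a figure for the gap between the two barriers on those grounds.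

Now for energies: what follows is electronic energy at ωB97M-V/def2-TZVP on geometries from B3LYP-D3(BJ)/def2-SVP in the gas phase, with each barrier counted from the separated molecules, wherever nothing else is named. On the order of the two barriers, the blind forecast that the nitro-bearing carbon at nitrogen path would have the lower barrier holds: the barrier in electronic energy above the separated molecules at ωB97M-V/def2-TZVP//B3LYP-D3(BJ)/def2-SVP in the gas phase on the nitro-bearing carbon at nitrogen path, -0.4 kcal/mol, is lower than that on the nitro-bearing carbon at carbon path, 2.5 kcal/mol. The blind forecast of 3.0 kcal/mol for the gap by which the nitro-bearing carbon at nitrogen path would lie below the other, both barriers taken in electronic energy above the separated molecules at ωB97M-V/def2-TZVP//B3LYP-D3(BJ)/def2-SVP in the gas phase, came out 0.1 kcal/mol too large, which counts as a hit.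

The nitro-bearing carbon at nitrogen path is favoured over the nitro-bearing carbon at carbon path, of the paths computed, and the barrier in electronic energy above the separated molecules at ωB97M-V/def2-TZVP//B3LYP-D3(BJ)/def2-SVP in the gas phase of the nitro-bearing carbon at nitrogen path lies 2.9 kcal/mol below that of the nitro-bearing carbon at carbon path.

Now walk along each path to its transition state. On the path that joins C7 to C1, the calculation finds C7-C1 at 2.38 Å and N9-C4 at 2.32 Å at the transition state of the nitro-bearing carbon at carbon path. Bond orders are Wiberg bond orders in the IAO basis, at B3LYP-D3(BJ)/def2-SVP. In those terms, C7-C1 stands at 20% of its change in bond order at the transition state of the nitro-bearing carbon at carbon path, and N9-C4 stands at 23% of its change in bond order. N9-C4 and C7-C1 are about equally far along at the transition state of the nitro-bearing carbon at carbon path.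

The other path joins C7 to C4, and its optimised saddle point has C7-C4 at 2.27 Å and N9-C1 at 2.58 Å at the transition state of the nitro-bearing carbon at nitrogen path. Its bond orders tell us that C7-C4 stands at 25% of its change in bond order, and N9-C1 stands at 12% of its change in bond order. Looking at the two saddle points side by side, the transition state is early in both paths.

What about the products themselves? The reaction energy in electronic energy between the separate, relaxed molecules of the two sides at ωB97M-V/def2-TZVP//B3LYP-D3(BJ)/def2-SVP in the gas phase on the nitro-bearing carbon at nitrogen path, -77.1 kcal/mol, is lower than that on the nitro-bearing carbon at carbon path, -74.3 kcal/mol.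

And what do the barriers look like at the level used for the geometries? The barrier in electronic energy above the separated molecules at B3LYP-D3(BJ)/def2-SVP in the gas phase on the nitro-bearing carbon at nitrogen path, -6.7 kcal/mol, is lower than that on the nitro-bearing carbon at carbon path, -2.9 kcal/mol.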